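`[RhH:4]<-1(<-[C-]#[O+])(<-[CH:1](Cn2/c(=N/N=C/c3ccc(s3)[N+](=O)[O-])scc2C)=[CH2:3]1)(<-[P](C(C)C)(C(C)C)C(C)C)<-[C-:2]#[O+]`

The organic partner is a terminal alkene, C1-C3, held side-on to Rh4; C1 carries a methylene that leads to the ring nitrogen of a methylthiazole, and that ring's imine arm runs through a nitrogen-nitrogen link to a thiophene bearing a nitro group. The step runs like this: `[RhH:4]<-1(<-[C-]#[O+])(<-[CH:1](Cn2/c(=N/N=C/c3ccc(s3)[N+](=O)[O-])scc2C)=[CH2:3]1)(<-[P](C(C)C)(C(C)C)C(C)C)<-[C-:2]#[O+]>>[Rh:4](<-[P](C(C)C)(C(C)C)C(C)C)([C@H:1](Cn1/c(=N/N=C/c2sc([N+](=O)[O-])cc2)scc1C)[CH3:3])(<-[C-:2]#[O+])<-[C-]#[O+]` At the start Rh4 bears triisopropylphosphine and two carbon monoxide ligands. H4 sits on Rh4 as a hydride. The change drawn is an insertion of an alkene into a rhodium-hydrogen bond that gives the branched alkyl. In the drawing C3-H4 forms while Rh4-H4 and Rh4-C3 break. At the start the alkene lies across the line from Rh4 to H4, so its turn is part of the climb. Behind coordinates and energies stands a neural network potential named OrbMol v2.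

The forecaster had a note on the starting form, the drawing and the kind of step, and no number. It read the start as a crowded metal hydride and reasoned that the alkene had to turn about its axis to bring C3 toward H4, giving up part of the electron density it took back from the metal. That loss, together with H4 bending toward C3, was taken to carry most of the barrier, with the electron-rich phosphine holding the alkene a little tighter and the carbonyls loosening it by competing for the same electrons. Putting the metal on the substituted carbon C1 built a secondary alkyl beside a large phosphine, a poorer choice than the linear one, while the thiazole-imine arm seemed too remote to do much, and the forecaster therefore placed the barrier above that of a simple hydride migration. For the product it weighed a gained carbon-hydrogen bond and relieved crowding against the lost metal-alkene contact and the branching, and settled on a moderate release of energy. Hydrogen transfer from a late metal, downhill overall, suggested a fairly early saddle point, with H4 still near the metal and its new bond to C3 still long.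

OrbMol v2 approximates ωB97M-V/def2-TZVPD; a small network taught at that level on similar steps corrected the electronic energies. Here is what came out. The measure is gas-phase electronic energy, from the first minimum. The path needed a climb of 14.8 kcal/mol to the saddle point. The path was followed from one initial conformer. The guess for the barrier, 12.0 kcal/mol, proved 2.8 kcal/mol too low. The step ends 6.3 kcal/mol below its start, which leaves an activation barrier of 21.1 kcal/mol for the way back. For the end minus the start the guess stood at -5.0 kcal/mol, 1.3 kcal/mol too high. Rh4-H4 is 1.56 Å at the outset and 1.62 Å at the top. For Rh4-H4 in the transition structure the forecast stood at 1.66 Å, 0.04 Å too long. At the top C3-H4 is 1.59 Å, at the finish 1.09 Å. On C3-H4 at the transition state the forecaster offered 1.72 Å, which is 0.13 Å too long. Rh4-C3 reads 2.24 Å at the top, and Rh4-C1 is 2.12 Å at the top. C1-C3 is 1.40 Å at the outset, 1.44 Å at the top and 1.53 Å at the finish. At the outset Rh4-C2 is 1.92 Å, at the top 1.95 Å, at the finish 1.88 Å. At the top the angle Rh4-H4-C3 comes to 88°, and the angle C1-Rh4-H4 is 76° at the top. Forms with the ligands rearranged were not computed. Zero-point energy is left out of the electronic energies, and a hydrogen moves in this step. The other steps of the cycle were not calculated.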